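Start with the drawing: `C=C[C:6]#[N+:2][O-:7].CC(=O)C1=CC(=O)[CH:3]=[CH:1]C1=O>>C=C[C:6]1=[N:2][O:7][C@@H:1]2C(=O)C(C(C)=O)=CC(=O)[C@H:3]12`. On the left, C6 carries a vinyl group and is triply bonded to N2, which in turn carries O7. N2 has the formal positive charge and O7 the formal negative one. The other molecule is a six-membered ring with two ketone carbonyl groups and an acetyl group. C1 and C3 share the ring double bond that reacts. Each bears one hydrogen, and each has a ring carbonyl carbon as its neighbour. The acetyl group stands on the ring's other double bond, on the carbon bonded to the carbonyl carbon that neighbours C1. What changes? C6-C3 forms, O7-C1 forms, C6-N2 drops to a double bond, and C3-C1 drops to a single bond. The product has a five-membered ring holding C6, N2, O7, C1 and C3.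

The step drawn here, read from left to right, is a 1,3-dipolar cycloaddition of a nitrile oxide to an alkene.

So what do you mean when you say "the barrier" of this step? How high is it, and does the figure stay the same when you change the kind of energy you count in? You need a convention before any number: unless something else is named, an energy here is an electronic energy at ωB97M-V/def2-TZVP on geometries from B3LYP-D3(BJ)/def2-SVP in the gas phase, and a barrier is counted from the separated molecules. On that footing, the calculation gives a barrier of 7.8 kcal/mol in electronic energy above the separated molecules at ωB97M-V/def2-TZVP//B3LYP-D3(BJ)/def2-SVP in the gas phase.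

Now take the next kind of energy. Zero-point energy is the energy of vibration that a molecule keeps even in its lowest vibrational state. With that term included, the step has a barrier of 8.6 kcal/mol in electronic energy with zero-point energy above the separated molecules at ωB97M-V/def2-TZVP//B3LYP-D3(BJ)/def2-SVP in the gas phase.

What about enthalpy? Here the step has a barrier of 8.1 kcal/mol in enthalpy above the separated molecules at ωB97M-V/def2-TZVP//B3LYP-D3(BJ)/def2-SVP in the gas phase. You can make the same move on the method used for the geometries: at B3LYP-D3(BJ)/def2-SVP in the gas phase, enthalpy in place of electronic energy moves the barrier, counted from the separated molecules, by 0.3 kcal/mol, which counts as about the same.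

And free energy? The saddle point now stands at a barrier of 21.6 kcal/mol in free energy (harmonic, 1 atm) above the separated molecules at ωB97M-V/def2-TZVP//B3LYP-D3(BJ)/def2-SVP in the gas phase. Make this move on the geometry method as well: at B3LYP-D3(BJ)/def2-SVP in the gas phase, free energy (harmonic, 1 atm) in place of electronic energy raises the barrier, counted from the separated molecules, by 13.8 kcal/mol.

How do you treat the low modes? Take them after Grimme, and you have a barrier of 22.3 kcal/mol in free energy (low modes after Grimme, 1 atm) above the separated molecules at ωB97M-V/def2-TZVP//B3LYP-D3(BJ)/def2-SVP in the gas phase.

What remains is the standard state. Change it, and the harmonic treatment gives a barrier of 19.7 kcal/mol in free energy (harmonic, 1 M) above the separated molecules at ωB97M-V/def2-TZVP//B3LYP-D3(BJ)/def2-SVP in the gas phase. The treatment after Grimme then gives a barrier of 20.4 kcal/mol in free energy (low modes after Grimme, 1 M) above the separated molecules at ωB97M-V/def2-TZVP//B3LYP-D3(BJ)/def2-SVP in the gas phase.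

Where does the step lead? The path has a reaction energy in electronic energy between the minima at the two ends of the path at B3LYP-D3(BJ)/def2-SVP in the gas phase that comes to -22.4 kcal/mol. The step has a reaction energy in electronic energy between the minima at the two ends of the path at ωB97M-V/def2-TZVP//B3LYP-D3(BJ)/def2-SVP in the gas phase that comes to -32.6 kcal/mol.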